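`[BH3-:8][NH3+:5].COC(=O)CC[C:9](C)=[O:4]`

Start with what is on the page. One partner is ammonia borane: boron B8 bonded to nitrogen N5, three hydrogens on each, drawn with a formal minus on boron and a formal plus on nitrogen. H8 is one of the hydrogens on boron, and H5 is one of the hydrogens on nitrogen. The other partner is a ketone. Its carbon C9 has a double bond to O4, a methyl group on one side, and on the other a chain of two methylene groups ending in a methyl ester. The ester carbon stands three bonds from C9, and it carries a second carbon-oxygen double bond, which comes through the reaction unchanged.

The reaction as drawn is `[BH3-:8][NH3+:5].COC(=O)CC[C:9](C)=[O:4]>>[BH2:8][NH2:5].COC(=O)CC[C@H:9](C)[OH:4]`.

Read across the arrow. H8 moves from boron to the ketone carbon, and H5 moves from nitrogen to the ketone oxygen. Both hydrogens go across in this one step. On the right, the ketone has become an alcohol with the ester still in place. C9 now holds four different groups: the hydroxyl oxygen, the former H8, the methyl group and the ester chain. The product is drawn as a single mirror form. Boron and nitrogen stay bonded to each other and keep two hydrogens each, and the fragment they form is drawn neutral, with the formal charges of the left side gone.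

So a pair of neutral molecules trades two hydrogens in one move. How high is the pass between the partners and the products?

No structure was relaxed in a solvent: each number there rests on single points at the gas-phase geometries and is set against the gas phase; energies are electronic, at B3LYP-D3(BJ)/def2-SVP, the barrier counted from the complex of the two partners; 0.5 kcal/mol or less counts as about the same.

For the transfer of H5 and H8, the calculation finds a barrier of 15.2 kcal/mol in the gas phase.

In acetonitrile the conductor-like model raises the barrier by 2.7 kcal/mol and SMD raises it by 4.1 kcal/mol.

In toluene the conductor-like model raises the barrier by 1.5 kcal/mol and SMD raises it by 1.8 kcal/mol.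

Acetonitrile leaves the barrier 1.2 kcal/mol above where toluene leaves it, both in the conductor-like model.

By charge is meant the IAO charge.

The named atoms are B8, N5, H5 and H8 of ammonia borane and C9 and O4 of the ketone, and at them H5-N5 and B8-H8 break, H5-O4 and H8-C9 form, and C9-O4 drops to a single bond.

Signs aside, the named atoms bear 0.16 e less charge at the transition state than at the reactant end of the path.

Of every 100 steps computed alike whose named atoms bear over 0.10 e less charge, signs aside, at the transition state, acetonitrile in the conductor-like model lowers the barrier in 30, leaves it about the same in 35 and raises it in 35: this step is one of the 35 with the higher barrier; in SMD acetonitrile raises this step's barrier.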